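`C[Si](C)(C)[CH:1]=[N+:7]=[N-:5].CS[CH:3]=[CH2:2]`

Five atoms make up the ring in which the bonds change at the saddle point: C1, N7 and N5 from one molecule, C2 and C3 from the other. Before any energy is quoted, what do the structures themselves say? The first reactant, `C[Si](C)(C)[CH:1]=[N+:7]=[N-:5]`, carries a trimethylsilyl group on C1, a formal positive charge on N7 and a formal negative charge on N5. Its partner, `CS[CH:3]=[CH2:2]`, has a methylthio group on C3 and an unsubstituted methylene end at C2. In the product `CS[C@@H:3]1[C@@H:1]([Si](C)(C)C)[N:7]=[N:5][CH2:2]1` the carbon C1 is joined to C3 and the nitrogen N5 to C2. Two bonds form, C1-C3 and N5-C2. C1-N7 drops to a single bond, and C3-C2 drops to a single bond as well. The formal charges of the starting molecule are gone in the product as drawn.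

That much is bookkeeping. What has to be known next is the height of the saddle point, and a height means nothing until its frame is fixed. A note on that frame: what follows is electronic energy at B3LYP-D3(BJ)/def2-SVP in the gas phase wherever nothing else is named, with each barrier counted from the separated molecules. The saddle point and the minima on both sides were optimised at B3LYP-D3(BJ)/def2-SVP; every other level named below is a single point on those structures.

How high is the climb at the geometry's own level? The search for the saddle point ends with a 16.4 kcal/mol barrier in electronic energy above the separated molecules at B3LYP-D3(BJ)/def2-SVP in the gas phase. And what is returned once the ring has closed? The computed answer is a reaction energy in electronic energy between the separate, relaxed molecules of the two sides at B3LYP-D3(BJ)/def2-SVP in the gas phase that comes to -27.5 kcal/mol.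

A sceptic now asks how the figure looks with the next name on the same structures. The single points yield a 15.9 kcal/mol barrier in electronic energy above the separated molecules at PBE0-D3(BJ)/def2-SVP//B3LYP-D3(BJ)/def2-SVP in the gas phase. Set against the starting level, in electronic energy in the gas phase, the change from B3LYP-D3(BJ)/def2-SVP to PBE0-D3(BJ)/def2-SVP//B3LYP-D3(BJ)/def2-SVP moves the barrier, counted from the separated molecules, by 0.5 kcal/mol, which counts as about the same. For the whole step this level has a reaction energy in electronic energy between the separate, relaxed molecules of the two sides at PBE0-D3(BJ)/def2-SVP//B3LYP-D3(BJ)/def2-SVP in the gas phase that comes to -35.5 kcal/mol.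

What does the third name give? Here the saddle point stands at a 20.3 kcal/mol barrier in electronic energy above the separated molecules at ωB97X-D/def2-SVP//B3LYP-D3(BJ)/def2-SVP in the gas phase. The step as a whole comes with a reaction energy in electronic energy between the separate, relaxed molecules of the two sides at ωB97X-D/def2-SVP//B3LYP-D3(BJ)/def2-SVP in the gas phase that comes to -33.9 kcal/mol. As for the shift, in electronic energy in the gas phase, the change from B3LYP-D3(BJ)/def2-SVP to ωB97X-D/def2-SVP//B3LYP-D3(BJ)/def2-SVP raises the barrier, counted from the separated molecules, by 3.9 kcal/mol.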